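In the azide `N#CC[N:2]=[N+:4]=[N-:1]` a cyanomethyl group sits on N2, while N1 is the free terminal nitrogen and N4 lies between them. In the alkene `C/[CH:3]=[CH:9]/C#N` the carbon C3 bears a methyl group and C9 bears a cyano group, on opposite sides of the double bond. Two bonds form, N2-C3 and N1-C9, and the product `C[C@H]1[C@H](C#N)N=NN1CC#N` is a five-membered ring that keeps one nitrogen-nitrogen double bond.

The forecaster reasoned that the cyanomethyl group would weaken the azide as a donor and so push the barrier up. It reasoned that the cyano group on the alkene would keep the frontier orbital gap reasonable. The forecaster judged additions of azides to alkenes to be slower than those of nitrones or nitrile oxides, and it thought that the methyl group on C3 would add some hindrance. For the reaction energy the forecaster reasoned that two pi bonds would be traded for two sigma bonds. The release of energy was expected to be moderate, since the forecaster thought that the alkene would give up its conjugation with the cyano group.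

On the convention, energies are given in electronic energy at ωB97M-V/def2-TZVP//B3LYP-D3(BJ)/def2-SVP in the gas phase, unless something else is named, and a barrier is counted from the separated molecules. The saddle point, whose reacting atoms form a ring of five atoms, stands at a barrier of 19.1 kcal/mol in electronic energy above the separated molecules at ωB97M-V/def2-TZVP//B3LYP-D3(BJ)/def2-SVP in the gas phase. The blind forecast of 20.0 kcal/mol for the barrier in electronic energy above the separated molecules at ωB97M-V/def2-TZVP//B3LYP-D3(BJ)/def2-SVP in the gas phase was 0.9 kcal/mol too high, which counts as a hit. Across the whole step the calculation finds a -27.2 kcal/mol reaction energy in electronic energy between the separate, relaxed molecules of the two sides at ωB97M-V/def2-TZVP//B3LYP-D3(BJ)/def2-SVP in the gas phase. As to this second quantity, the blind forecast of -28.0 kcal/mol for the reaction energy in electronic energy between the separate, relaxed molecules of the two sides at ωB97M-V/def2-TZVP//B3LYP-D3(BJ)/def2-SVP in the gas phase was 0.8 kcal/mol too low, which counts as a hit.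

The same saddle point can be quoted in other kinds of energy. With vibrational ground-state terms included, going from electronic energy to electronic energy with zero-point energy at B3LYP-D3(BJ)/def2-SVP in the gas phase raises the barrier, counted from the separated molecules, by 1.2 kcal/mol. As for the enthalpy, going from electronic energy to enthalpy at B3LYP-D3(BJ)/def2-SVP in the gas phase moves the barrier, counted from the separated molecules, by 0.5 kcal/mol, which counts as about the same. The harmonic free energy comes next: going from electronic energy to free energy (harmonic, 1 atm) at B3LYP-D3(BJ)/def2-SVP in the gas phase raises the barrier, counted from the separated molecules, by 14.0 kcal/mol. In the treatment of low modes after Grimme, the entropy of each vibration lies between that of a harmonic oscillator and that of a free rotor, closer to the rotor the softer the vibration, while zero-point energy and enthalpy stay harmonic. Treated in this way, the step has a barrier of 33.6 kcal/mol in free energy (low modes after Grimme, 1 atm) above the separated molecules at ωB97M-V/def2-TZVP//B3LYP-D3(BJ)/def2-SVP in the gas phase. Changing the standard state leads to a barrier of 31.7 kcal/mol in free energy (low modes after Grimme, 1 M) above the separated molecules at ωB97M-V/def2-TZVP//B3LYP-D3(BJ)/def2-SVP in the gas phase.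

The level of theory is the next variable: keeping the structures of the saddle point and of the minima on both sides as B3LYP-D3(BJ)/def2-SVP gave them, the barrier in electronic energy above the separated molecules in the gas phase is 13.0 kcal/mol at B3LYP-D3(BJ)/def2-SVP, 12.8 kcal/mol at PBE0-D3(BJ)/def2-SVP, 21.2 kcal/mol at ωB97X-D/def2-TZVP and 19.1 kcal/mol at ωB97M-V/def2-TZVP. Against the level of the geometry, in electronic energy in the gas phase, the change from B3LYP-D3(BJ)/def2-SVP to ωB97X-D/def2-TZVP//B3LYP-D3(BJ)/def2-SVP raises the barrier, counted from the separated molecules, by 8.1 kcal/mol. The medium comes at the end, and going from the gas phase to the SMD (solvation model based on density) continuum model of acetonitrile at B3LYP-D3(BJ)/def2-SVP, in electronic energy, moves the barrier, counted from the separated molecules, by 0.9 kcal/mol, which counts as about the same. For the other solvent, going from the gas phase to the SMD (solvation model based on density) continuum model of toluene at B3LYP-D3(BJ)/def2-SVP, in electronic energy, moves the barrier, counted from the separated molecules, by 0.5 kcal/mol, which counts as about the same.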